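The forecaster's opening thought on seeing `[N-:9]=[N+:4]=[O:2].COC(OC)/[CH:5]=[CH:6]\C>>COC(OC)[C@H:5]1[N:9]=[N:4][O:2][C@H:6]1C` concerned the three-atom chain O2, N4, N9 and the double bond C6-C5 that it meets. As drawn, from left to right, this step is a 1,3-dipolar cycloaddition of nitrous oxide to an alkene. Partner A is `[N-:9]=[N+:4]=[O:2]`, which bears O2, N4 and N9, and partner B is `C/[CH:6]=[CH:5]\C(OC)OC`, which bears C5 and C6. As drawn, C5 carries a carbon with two methoxy groups, C6 carries a methyl group, and the product is a ring of five atoms in which O2 is joined to C6 and N9 to C5. Two bonds form, O2-C6 and N9-C5.

The forecaster reasoned that partner A would be a reluctant reactant. It argued that the pi system of partner A would lie low in energy and would cost a great deal to disrupt. The forecaster expected neither the methyl group nor the acetal group to be strongly donating or withdrawing. It inferred that no strong polarization would ease the barrier through charge transfer. The forecaster concluded that both thoughts should push the barrier up.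

The forecaster thought that N9 would be the nucleophilic end of the dipole, which is probably mistaken, since in nitrous oxide that end is usually taken to be the oxygen. It reasoned that the acetal group should make C5 the more electrophilic carbon, though this too is probably mistaken, as the acetal and methyl groups would tend to give that role to C6. On those premises it assumed that O2 would be a poorer donor attacking the methyl-bearing carbon. It pictured N9-C5 and O2-C6 as two partial bonds at the saddle point, each with a length of its own. The forecaster expected a moderately exothermic reaction in which both partners would distort considerably. It concluded that the transition state should sit roughly midway along the path.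

The structures of the path can now be taken in turn, geometry before energy. The path runs in one stage, through a saddle point with a single imaginary frequency of 440i cm-1. At the oxygen end of the new ring the optimised structure has an O2-C6 distance of 2.10 Å at the transition state, to be read beside an O2-C6 distance of 1.46 Å at the product end of the path. The blind forecast of 2.35 Å for O2-C6 at the transition state is 0.25 Å longer than the calculated value. The nitrogen end has an N9-C5 distance of 2.01 Å, with an N9-C5 distance of 1.48 Å at the product end of the path as its counterpart. The blind forecast of 2.15 Å for N9-C5 at the transition state is 0.14 Å longer than the calculated value and counts as a hit.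

The look of the transition state is the next question. The bond orders are of Wiberg's kind, in the IAO basis and the charges are IAO charges, at B3LYP-D3(BJ)/def2-SVP. The two forming bonds appear as N9-C5 with a bond order of 0.44 at the transition state and O2-C6 with a bond order of 0.32. The chain of partner A shows O2-N4 with a bond order of 1.39 and N9-N4 with a bond order of 2.09. Inside partner B stands C6-C5 with a bond order of 1.45. Put as progress, N9-C5 stands at 45% of its change in bond order, and O2-C6 stands at 36% of its change in bond order. The two forming bonds have made 41% of their change in bond order on average, with a synchronicity of 0.88 at the transition state. The motion across the saddle point divides as well: N9-C5 makes up 55% of the stretching of the two forming bonds in the imaginary mode, and O2-C6 makes up 45% of the stretching of the two forming bonds in the imaginary mode. The blind forecast that the transition state would be central holds: the saddle point is central.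

The energetic account starts from the partners themselves. The setting, unless another is named: electronic energy, ωB97M-V/def2-TZVP//B3LYP-D3(BJ)/def2-SVP, the gas phase, with a barrier measured from the complex of the two partners. On distortion, the electronic distortion energy of partner A at B3LYP-D3(BJ)/def2-SVP in the gas phase, 34.8 kcal/mol, is larger than that of partner B, 8.5 kcal/mol. Beside this stands an electronic interaction energy of -21.8 kcal/mol between the two distorted partners at the transition state at B3LYP-D3(BJ)/def2-SVP in the gas phase. For the whole step the calculation gives a reaction energy of -8.4 kcal/mol in electronic energy between the minima at the two ends of the path at ωB97M-V/def2-TZVP//B3LYP-D3(BJ)/def2-SVP in the gas phase. The height of the climb comes next. On the geometries optimised at B3LYP-D3(BJ)/def2-SVP, the saddle point's and those of the minima on both sides, the barrier in electronic energy above the complex of the two partners in the gas phase comes to 27.3 kcal/mol at B3LYP-D3(BJ)/def2-SVP, 26.4 kcal/mol at B3LYP/6-31G(d), 31.4 kcal/mol at M06-2X/6-311+G(d,p), 30.9 kcal/mol at ωB97X-D/def2-SVP and 31.2 kcal/mol at ωB97M-V/def2-TZVP. The blind forecast of 29.0 kcal/mol for the barrier in electronic energy above the complex of the two partners at ωB97M-V/def2-TZVP//B3LYP-D3(BJ)/def2-SVP in the gas phase lies 2.2 kcal/mol under the calculated value.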